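The question is how the step `COC(=O)C[N+:6](=[CH2:4])[O-:9].Fc1ccc([C:8]#[CH:2])cc1>>COC(=O)C[N:6]1[CH2:4][CH:2]=[C:8](c2ccc(F)cc2)[O:9]1` runs, bond by bond, and how high its barrier stands.

On the left, C4 is a methylene end joined by a double bond to N6, which bears a positive charge. O9 is bonded to N6 and bears a negative charge, and N6 also carries a methylene arm that ends in the methyl ester group. Also on the left, C2 is the terminal carbon of the triple bond, and C8 carries the fluorophenyl ring. The step drawn here, read from left to right, is a 1,3-dipolar cycloaddition of a nitrone to an alkyne. Partner A is `[CH2:4]=[N+:6]([O-:9])CC(=O)OC`, which bears C4, N6 and O9, and partner B is `[CH:2]#[C:8]c1ccc(F)cc1`, which bears C2 and C8.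

Two bonds form, C4-C2 and O9-C8. C4-N6 drops to a single bond, and the triple bond C2-C8 drops to a double bond. The product holds a five-membered ring.

The forecaster reasoned that the unsubstituted methylene end should make the nitrone small and reactive and should ease the barrier. The forecaster expected little influence on the barrier from the ester group because it stands one carbon away from N6. The forecaster judged that the fluorophenyl group would activate the alkyne mildly. The forecaster reasoned that C4 and C2 should carry the larger coefficients in the frontier orbitals, so that C4-C2 would be further along than O9-C8 at the transition state. It expected C4-C2 to be the shorter of the two forming bonds there.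

What does the saddle point look like? The reacting atoms form a ring of five atoms, and the optimised structure has a single imaginary frequency of 395i cm-1. The two new bonds stand at lengths of 2.16 Å for C4-C2 and 2.28 Å for O9-C8 at the transition state. For the carbon-carbon distance, the forecast of 2.15 Å for C4-C2 is 0.01 Å shorter than the calculated value and counts as a hit. The forecast of 2.35 Å for O9-C8 is 0.07 Å longer than the calculated value and counts as a hit.

How far have the bonds come? Bond orders are Wiberg bond orders in the IAO basis and charges are IAO charges, at B3LYP-D3(BJ)/def2-SVP. The new bonds show a bond order of 0.35 for C4-C2 at the transition state and a bond order of 0.24 for O9-C8. The old framework shows a bond order of 1.39 for C4-N6, a bond order of 2.46 for C2-C8 and a bond order of 1.25 for N6-O9. The two forming bonds have made 29% of their change in bond order on average, and this is an early transition state. Along the path the bonds change in one stage. On the relative progress of the two forming bonds, the blind forecast that C4-C2 would be further along than O9-C8 at the transition state has the numbers leaning in its favour: they put C4-C2 ahead, though not by enough on every measure for a firm call.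

Which partner gives electrons? The gap from the HOMO of partner B to the LUMO of partner A at B3LYP-D3(BJ)/def2-SVP, 5.8 eV, is larger than the gap from the HOMO of partner A to the LUMO of partner B at B3LYP-D3(BJ)/def2-SVP, 5.0 eV. In the saddle point itself, partner A has given up 0.03 e of charge at the transition state, and partner B has taken up 0.03 e of charge at the transition state.

How high is the climb? The level is PBE0-D3(BJ)/def2-TZVP//B3LYP-D3(BJ)/def2-SVP in the gas phase, the energies are given in electronic energy and a barrier is counted from the separated molecules, unless something else is named. The calculation puts the step at a barrier of 7.1 kcal/mol above the separated molecules, in electronic energy at PBE0-D3(BJ)/def2-TZVP//B3LYP-D3(BJ)/def2-SVP in the gas phase. The blind forecast of 14.0 kcal/mol for the barrier in electronic energy above the separated molecules at PBE0-D3(BJ)/def2-TZVP//B3LYP-D3(BJ)/def2-SVP in the gas phase lies 6.9 kcal/mol over the calculated value. For the end of the step, the computed value is a reaction energy that comes to -56.7 kcal/mol between the separate, relaxed molecules of the two sides, in electronic energy at PBE0-D3(BJ)/def2-TZVP//B3LYP-D3(BJ)/def2-SVP in the gas phase.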